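Reading the structures in `c1cc([C@@H:1]2[CH:8]=[CH:2][CH2:3]2)ccn1>>c1cc(/[CH:1]=[CH:8]\[CH:2]=[CH2:3])ccn1`, the one substituent sits on C1: a pyridine ring, attached through the carbon opposite its nitrogen. The step drawn here, read from left to right, is an electrocyclic ring opening of a cyclobutene.

The four-membered ring runs C1, C8, C2, C3 and back to C1. C1 is its one substituted carbon: besides the pyridine ring it carries one hydrogen, and it is drawn with a defined configuration. C8 and C2 are the two alkene carbons of the ring, joined by its double bond, and each carries one hydrogen. C3 is a methylene carbon, bonded to C2 and to C1, with two hydrogens and nothing else. The pyridine ring therefore stands on the saturated carbon next to C8, at one end of the bond that is going to break. No atom of the pyridine ring is a reacting atom, and its nitrogen stays as drawn on both sides.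

Four bonds between the labelled atoms change. C1-C3 breaks: this is the single bond that closes the four-membered ring, and its loss leaves an open chain. C1-C8 rises to a double bond, C2-C3 rises to a double bond, and C8-C2 drops to a single bond. No bond forms between atoms that were unbonded in the reactant.

The product is a diene carrying the pyridine ring at one end and a methylene end at C3, while C1 now bears the pyridine ring and one hydrogen on a double bond. That new C1-C8 double bond is drawn cis, with the pyridine ring and C2 on the same side.

Both barriers are electronic energies in the gas phase, counted from the reactant at its lowest located minimum, on geometries from B3LYP-D3(BJ)/def2-SVP. The barrier of this step: 35.8 kcal/mol at B3LYP/def2-SVP; 34.8 kcal/mol at B3LYP-D3(BJ)/def2-SVP; the move, -1.0 kcal/mol. For that change the class's median is -0.7 kcal/mol over 208 steps computed alike; eight of ten lie between -1.0 kcal/mol and +0.1 kcal/mol; this step lies at the lower edge of that span. What to allow for on a next step of this class computed alike: 0.8 kcal/mol around the barrier at B3LYP/def2-SVP with the class's median added, as in eight of ten or more of these steps. For this step the sum is 35.1 kcal/mol and the barrier at B3LYP-D3(BJ)/def2-SVP 34.8 kcal/mol: 0.3 kcal/mol apart, within the allowance.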